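The bonds to make and break in this step are read from the labels of the drawn reaction, `C[C:4]1=[CH:10][CH:7]=[C:2](C2OCCO2)[CH2:1][S:3](=O)(=O)[CH2:8]1>>C[C:4](/[CH:10]=[CH:7]\[C:2](C1OCCO1)=[CH2:1])=[CH2:8].O=[S:3]=O`, where C1-S3 and C8-S3 stand on the left and are gone on the right. As drawn, from left to right, this step is a cheletropic loss of sulfur dioxide from a 2,7-dihydrothiepine 1,1-dioxide to a hexa-1,3,5-triene whose middle double bond is cis along the chain. The left side is a single molecule, `C[C:4]1=[CH:10][CH:7]=[C:2](C2OCCO2)[CH2:1][S:3](=O)(=O)[CH2:8]1`, a seven-membered ring of six carbons and one sulfur. Its sulfur, S3, is a sulfone centre: it carries two oxygens and is bonded to the ring methylene carbons C1 and C8. C10-C4 and C2-C7 are drawn double in this ring, while C7-C10 is drawn single, and C7 and C10 each bear one hydrogen. A methyl group stands on C4. The substituent on C2 is an acetal group. That group is a five-membered dioxolane ring, linked through the carbon between its two oxygens. The right side has two molecules. One is sulfur dioxide, `O=[S:3]=O`, in which S3 is bonded to its two oxygens alone. The other is the open-chain triene `[CH2:8]=[C:4](C)/[CH:10]=[CH:7]\[C:2](=[CH2:1])C1OCCO1`, whose chain runs C8, C4, C10, C7, C2, C1, with C1 and C8 as its two methylene ends. Between atoms unbonded on the left, the drawing shows no new bond. C1-C2 rises to a double bond, C4-C8 rises to a double bond, and C7-C10 rises to a double bond. C2-C7 drops to a single bond, and C10-C4 drops to a single bond. The comparison is of electronic energies in the gas phase; a reaction energy is the difference between the separate, relaxed molecules of the two sides; only the level of the energy changes: the geometries are those of B3LYP-D3(BJ)/def2-SVP. This step's reaction energy is 22.7 kcal/mol at B3LYP-D3(BJ)/def2-SVP and 27.4 kcal/mol at ωB97M-V/def2-TZVP; that is a shift of +4.7 kcal/mol. For this class (137 counted steps), the median shift is +7.2 kcal/mol, with eight of ten between +5.3 kcal/mol and +8.6 kcal/mol; this step is among those counted and lies under that span. With a further step of this class in hand, the estimate of the reaction energy at ωB97M-V/def2-TZVP is the value at B3LYP-D3(BJ)/def2-SVP plus 7.2 kcal/mol, usually to within 1.9 kcal/mol, that span's farthest reach from its median; the margin is on the shift between the two levels alone, not on how accurate either level is. Applied to this step, the rule turns 22.7 kcal/mol into 29.9 kcal/mol (plus 7.2 kcal/mol); the value computed at ωB97M-V/def2-TZVP is 27.4 kcal/mol; 2.5 kcal/mol apart, outside the margin.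

How often such an estimate holds was counted on some computed cases of the class; for further cases it may hold less often.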